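Question: what happens to the bonds along the path of this reaction, and how high is its barrier?

Answer: In the reactant `FC(F)(F)c1ccc(-c2cc[c:3]3c(c2)[c:4]([C:2](=[O:6])[O-:10])[n:1][o:9]3)cc1`, a carboxylate group sits on C4: C2 carries O6 and O10, and the formal negative charge stands on O10. C4 is also bonded to N1, N1 to O9, and O9 to C3, a carbon of the benzene ring. The reactant holds a five-membered ring fused to that six-membered carbon ring, and the six-membered ring bears a phenyl ring with a trifluoromethyl group. This trifluoromethylphenyl group carries no labelled atom.

The whole step as drawn is `FC(F)(F)c1ccc(-c2cc[c:3]3c(c2)[c:4]([C:2](=[O:6])[O-:10])[n:1][o:9]3)cc1>>[O:6]=[C:2]=[O:10].FC(F)(F)c1ccc(-c2cc[c:3]([O-:9])c([C:4]#[N:1])c2)cc1`. On the right, C2 stands between O6 and O10 in carbon dioxide, `[O:6]=[C:2]=[O:10]`. C4 and N1 make up the cyano group of `[N:1]#[C:4]c1cc(-c2ccc(C(F)(F)F)cc2)cc[c:3]1[O-:9]`, and the formal negative charge now stands on O9, which stays bonded to C3. Two bonds break as drawn: C2-C4, which frees the carbon dioxide, and N1-O9, which opens the ring. No bond forms as drawn. As drawn, from left to right, this step is a Kemp decarboxylation, in which a 1,2-benzisoxazole-3-carboxylate loses carbon dioxide as the N-O bond breaks, drawn as one step.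

Three matters stay open: the place of the transition state, the height of the barrier, and the sequence of the two bond changes. To follow the path, two conventions come in. Bond orders are Wiberg bond orders in the IAO basis. Unless something else is named, an energy here is an electronic energy at B3LYP-D3(BJ)/ma-def2-SVP (with p functions on hydrogen) in a conductor-like polarizable continuum model of acetonitrile and a barrier is counted from the minimum at the reactant end of the path; the geometries were optimised in that medium too.

On the climb, look at C2-C4 and N1-O9: 25% into the stretch of the path in which the bonds change, the electronic energy at B3LYP-D3(BJ)/ma-def2-SVP (with p functions on hydrogen) in a conductor-like polarizable continuum model of acetonitrile stands at 13.0 kcal/mol above the minimum at the reactant end of the path; C2-C4 is 1.61 Å long (bond order 0.79), N1-O9 is 1.77 Å long (0.75). Where does the transition state lie? The transition state lies at 55% of the stretch of the path in which the bonds change. What do C2-C4 and N1-O9 look like at that place? 55% into the stretch of the path in which the bonds change, the electronic energy at B3LYP-D3(BJ)/ma-def2-SVP (with p functions on hydrogen) in a conductor-like polarizable continuum model of acetonitrile stands at 19.7 kcal/mol above the minimum at the reactant end of the path; C2-C4 is 1.79 Å long (bond order 0.51), N1-O9 is 2.11 Å long (0.36). This saddle point carries a 19.7 kcal/mol barrier at B3LYP-D3(BJ)/ma-def2-SVP (with p functions on hydrogen) in a conductor-like polarizable continuum model of acetonitrile, in electronic energy, above the minimum at the reactant end of the path. Beside it stands a 27.8 kcal/mol barrier at ωB97M-V/def2-TZVP//B3LYP-D3(BJ)/ma-def2-SVP (with p functions on hydrogen) in a conductor-like polarizable continuum model of acetonitrile, in electronic energy, above the minimum at the reactant end of the path.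

How far have the two breaking bonds come at this transition state? At the transition state the two breaking bonds stand, on average, at 55% of their change in bond order; under 40% counts as early and over 60% as late, so it is central; the per cent of the stretch measures something else, the place on the way. Which of C2-C4 and N1-O9 has come further there? N1-O9 is further along than C2-C4 at the transition state. Do the two bonds change together or one after the other? Along the path N1-O9 changes before C2-C4. Along the path the bonds change in one stage.

Then look again at C2-C4 and N1-O9: 99% into the stretch of the path in which the bonds change, the electronic energy at B3LYP-D3(BJ)/ma-def2-SVP (with p functions on hydrogen) in a conductor-like polarizable continuum model of acetonitrile stands at 3.4 kcal/mol above the minimum at the reactant end of the path; C2-C4 is 2.27 Å long (bond order 0.08), N1-O9 is 2.51 Å long (0.04). The point at 99% of that stretch is not the path's end: its energy stands 28.1 kcal/mol above the minimum at the product end of the path. The step as a whole has a -24.7 kcal/mol reaction energy at B3LYP-D3(BJ)/ma-def2-SVP (with p functions on hydrogen) in a conductor-like polarizable continuum model of acetonitrile, in electronic energy, between the minima at the two ends of the path.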